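A: The reactant `C=[C:6]1[O:1][C:3](=O)[C@:4]1(C)CC#N` is a four-membered lactone ring. C6 carries an exocyclic methylene, C3 carries a carbonyl oxygen, and C4 carries a methyl group and a cyanomethyl group. O1 links C3 and C6.

B: And the step as drawn?

A: Drawn in full, it is `C=[C:6]1[O:1][C:3](=O)[C@:4]1(C)CC#N>>C=[C:6]=[O:1].C[C:4](CC#N)=[C:3]=O`. The step drawn here, read from left to right, is a [2+2] cycloreversion of a 4-alkylidene beta-lactone to two ketenes.

B: Which bonds go?

A: C4-C6 and C3-O1 break.

B: What would one expect from the structures alone?

A: The forecaster judged C3-O1 the weaker and more polarizable bond. Stretching it should give O1 enolate-like character and C3 acylium character. Breaking C4-C6 would put carbanion character on the quaternary C4, and the forecaster thought the cyanomethyl group a weak help there. The forecaster concluded that C3-O1 would lengthen ahead of C4-C6.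

B: And the position of the transition state?

A: The forecaster expected a roughly thermoneutral to mildly endothermic reaction. The transition state should then sit near the middle of the path, with both bonds only partly broken.

B: The shape of the path?

A: The two bonds should break in sequence through one saddle, and the forecaster pictured two stages: carbon-oxygen rupture with charge separation, then carbon-carbon rupture.

B: The height of the barrier?

A: The forecaster judged it by analogy with other ketene-forming cycloreversions.

B: Now the calculation. What are its terms?

A: Barriers are counted from the minimum at the reactant end of the path; unless something else is named they are given in electronic energy, in the gas phase, at B3LYP-D3(BJ)/def2-SVP. Bond orders are Wiberg bond orders in the IAO basis.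

B: Take C4-C6 and C3-O1 on the climb. Where do they stand?

A: 50% into the stretch of the path in which the bonds change, the electronic energy at B3LYP-D3(BJ)/def2-SVP in the gas phase stands at 46.0 kcal/mol above the minimum at the reactant end of the path; C4-C6 is 1.62 Å long (bond order 0.77), C3-O1 is 2.29 Å long (0.22).

B: Where does the transition state lie?

A: The transition state comes at 57% of the stretch of the path in which the bonds change. The blind forecast that the transition state would be central holds: judged by how far the bond changes have come at the transition state, 59% on average (under 40% early, over 60% late), the transition state is central; the per cent of the stretch says where it lies on the way, which is another measure.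

B: How high is that saddle?

A: The calculation gives a 48.2 kcal/mol barrier in electronic energy above the minimum at the reactant end of the path at ωB97M-V/def2-TZVP//B3LYP-D3(BJ)/def2-SVP in the gas phase. Beside it stands a 47.0 kcal/mol barrier in electronic energy above the minimum at the reactant end of the path at B3LYP-D3(BJ)/def2-SVP in the gas phase. The blind forecast of 44.0 kcal/mol for the barrier in electronic energy above the minimum at the reactant end of the path at B3LYP-D3(BJ)/def2-SVP in the gas phase was 3.0 kcal/mol too low.

B: Do the two bonds change together or one after the other?

A: The blind forecast that C3-O1 would change before C4-C6 along the path holds: along the path C4-C6 lags behind C3-O1. C3-O1 reaches half of its change at 30% of the stretch of the path in which the bonds change, and C4-C6 reaches half of its change at 68% of that stretch. As for the shape of the path, the blind forecast that the path would run in two stages does not hold: the path runs in one stage.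

B: And C4-C6 and C3-O1 at the close of the stretch?

A: 100% into the stretch of the path in which the bonds change, the electronic energy at B3LYP-D3(BJ)/def2-SVP in the gas phase stands at 33.2 kcal/mol above the minimum at the reactant end of the path; C4-C6 is 2.46 Å long (bond order 0.09), C3-O1 is 2.81 Å long (0.02). The point at 100% of that stretch is not the path's end: its energy stands 8.5 kcal/mol above the minimum at the product end of the path. The calculation finds a reaction energy in electronic energy between the minima at the two ends of the path at B3LYP-D3(BJ)/def2-SVP in the gas phase that comes to 24.7 kcal/mol. At this level and between these minima, the reaction is more endothermic than the forecaster expected.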